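Bonds to make in `c1ccc([N-:8][N+:1]#[CH:6])cc1.FC(F)(F)C[C:9]#[CH:5]>>FC(F)(F)C[c:9]1[n:8](-c2ccccc2)[n:1][cH:6][cH:5]1`: C6-C5 and N8-C9. None is drawn as breaking outright: C6-N1 and C5-C9 start as triple bonds and both stay in the ring as bonds, and N1-N8 stays as well.

Reading the partners for my own later use: in `[CH:6]#[N+:1][N-:8]c1ccccc1` the phenyl group is on N8, which carries the formal minus charge; N1 carries the formal plus charge and joins N8 to C6, and C6 has a hydrogen. In `[CH:5]#[C:9]CC(F)(F)F` C5 is the alkyne end with a hydrogen, and C9 has a methylene carrying the trifluoromethyl group. So the two ends of the three-atom chain, C6 and N8, have to reach the two alkyne carbons, C5 and C9. The product `FC(F)(F)C[c:9]1[cH:5][cH:6][n:1][n:8]1-c1ccccc1` has one five-membered ring, with the phenyl group still on N8 and the methylene still on C9, and those two ring atoms are neighbours.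

As drawn, from left to right, this step is a 1,3-dipolar cycloaddition of a nitrile imine to an alkyne.

The saddle point and the minima on both sides were optimised at B3LYP-D3(BJ)/def2-SVP. At the saddle point the reacting atoms form a ring of five atoms. Every other level below is a single point on those structures.

Open questions for these notes: how high is the barrier, how much energy does the whole step release, and how far apart do these levels put both numbers for this one saddle point?

Energies are given in electronic energy at B3LYP-D3(BJ)/def2-SVP in the gas phase and a barrier is counted from the separated molecules, unless something else is named.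

The starting value is a 3.0 kcal/mol barrier at B3LYP-D3(BJ)/def2-SVP in the gas phase, in electronic energy, above the separated molecules. For the whole step, the calculation has a reaction energy of -109.5 kcal/mol at B3LYP-D3(BJ)/def2-SVP in the gas phase, in electronic energy, between the separate, relaxed molecules of the two sides.

Next, keep B3LYP-D3(BJ) and change the basis set. This single point yields a 5.1 kcal/mol barrier at B3LYP-D3(BJ)/def2-TZVP//B3LYP-D3(BJ)/def2-SVP in the gas phase, in electronic energy, above the separated molecules. Its counterpart for the whole step is a reaction energy of -100.5 kcal/mol at B3LYP-D3(BJ)/def2-TZVP//B3LYP-D3(BJ)/def2-SVP in the gas phase, in electronic energy, between the separate, relaxed molecules of the two sides. Going from B3LYP-D3(BJ)/def2-SVP to B3LYP-D3(BJ)/def2-TZVP//B3LYP-D3(BJ)/def2-SVP, in electronic energy in the gas phase, raises the barrier, counted from the separated molecules, by 2.1 kcal/mol.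

The remaining level changes functional and basis set at once, so keep it apart from the previous comparison. Here the computed climb is a 6.0 kcal/mol barrier at M06-2X/6-311+G(d,p)//B3LYP-D3(BJ)/def2-SVP in the gas phase, in electronic energy, above the separated molecules. Across the whole step the same single point yields a reaction energy of -108.9 kcal/mol at M06-2X/6-311+G(d,p)//B3LYP-D3(BJ)/def2-SVP in the gas phase, in electronic energy, between the separate, relaxed molecules of the two sides. Going from B3LYP-D3(BJ)/def2-SVP to M06-2X/6-311+G(d,p)//B3LYP-D3(BJ)/def2-SVP, in electronic energy in the gas phase, raises the barrier, counted from the separated molecules, by 3.0 kcal/mol.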